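Start with the groups on and next to the reacting atoms in `C[S@:2](=[O:6])[C@@:7](C)(CC1CCC1)[CH3:4]>>C[S:2][OH:6].C[C:7](CC1CCC1)=[CH2:4]`. The step drawn here, read from left to right, is a sulfoxide syn elimination. What does the reactant carry at sulfur? S2 holds a methyl group, O6 by a double bond, and C7. And what sits on C7? Beside S2 it holds a methyl group, C4, and a methylene group that leads to a cyclobutane ring; C7 has no hydrogen of its own. C4 is a methyl carbon, and H4 is one of its three hydrogens. Which bonds change? H4 passes from C4 to O6, as H4-C4 breaks and H4-O6 forms. C7-S2 breaks, S2-O6 drops to a single bond, and C4-C7 rises to a double bond. What comes out? Two molecules. One is a sulfenic acid, with the methyl group on S2 and the former H4 on O6. The other is an alkene: C7 bears the methyl group and the cyclobutylmethyl group, and C4 is a terminal methylene group.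

The barriers told here are electronic energies, all at B3LYP-D3(BJ)/def2-SVP; the zero of every barrier is the reactant at its lowest located minimum; the geometries are those optimised in the gas phase, and a solvent model enters by single-point energies on them. From the gas phase to a conductor-like polarizable continuum model of acetonitrile this step's barrier goes from 23.0 kcal/mol to 25.1 kcal/mol, a shift of +2.1 kcal/mol with the change of medium. In the class as counted, 106 steps, the median of the shifts is +2.0 kcal/mol, and +0.8 kcal/mol to +3.0 kcal/mol is the span of eight in ten; this step, itself counted, lies within that span. For a further step that belongs to this class, its barrier in the gas phase plus 2.0 kcal/mol stands for the one in the conductor-like model of acetonitrile, in most cases within 1.2 kcal/mol, the span's greatest distance from the median; the margin is as wide as the shift scatters in the class and says nothing of a model's accuracy; with 1.2 kcal/mol of margin on 2.0 kcal/mol, eight cases of ten share the sign of the shift, while its size runs from +0.8 kcal/mol to +3.0 kcal/mol. Worked through for this step, 23.0 kcal/mol plus 2.0 kcal/mol equals 25.0 kcal/mol; the calculation in the conductor-like model of acetonitrile gives 25.1 kcal/mol; the gap, 0.1 kcal/mol, lies inside the margin; with nothing added the gap would be 2.1 kcal/mol.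

How often such an estimate holds was counted on some computed cases of the class; for further cases it may hold less often.

With the geometries unchanged, a better level, ωB97M-V/def2-TZVP, gives this step a gas-phase barrier of 34.7 kcal/mol.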